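`[CH:6]#[N+:1][O-:5].CC/[CH:7]=[CH:3]/C=O`

Notes to self, for when I come back to this cycloaddition. The reacting atoms make a ring of five at the saddle point: C6, N1 and O5 from `[CH:6]#[N+:1][O-:5]`, plus C3 and C7 from `CC/[CH:7]=[CH:3]/C=O`. The aldehyde carbonyl group there is s-trans to the reacting C3-C7 double bond. The whole reaction with labels is `[CH:6]#[N+:1][O-:5].CC/[CH:7]=[CH:3]/C=O>>CC[C@H:7]1[O:5][N:1]=[CH:6][C@@H:3]1C=O`.

Reading the drawn structures. In the three-atom partner C6 is triply bonded to N1, N1 carries the formal positive charge and O5 the negative one. In the other partner C7 bears the ethyl group and C3 bears the aldehyde group, with a double bond between them. In the product `CC[C@H:7]1[O:5][N:1]=[CH:6][C@@H:3]1C=O` a five-membered ring has closed. Two bonds form: C6-C3 is a new bond, and O5-C7 is a new bond. C3-C7 drops to a single bond. The triple bond between C6 and N1 is drawn as a double bond in the product. The formal charges on N1 and O5 are gone in the product.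

Questions to carry along the path. Where do the atoms of the two new bonds stand at the start of the stretch, and what does the energy look like there? Where on the stretch does the transition state lie, and how high is it? How many stages does the path have? At what point does each new bond reach the midpoint of its change? What is left to do near the product end?

Conventions, said once: the charges are IAO charges and the bond orders are of Wiberg's kind, in the IAO basis. Also, the level is B3LYP-D3(BJ)/def2-SVP in the gas phase and the energies are given in electronic energy, unless something else is named; a barrier is counted from the complex of the two partners.

Start at the reactant end and look at the two gaps across the ring, carbon to carbon and oxygen to carbon: at 1% of the stretch of the path in which the bonds change the electronic energy at B3LYP-D3(BJ)/def2-SVP in the gas phase is 8.3 kcal/mol above the complex of the two partners, with C6-C3 at 2.64 Å (bond order 0.04), O5-C7 at 2.54 Å (0.06).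

Next thing to look for is the top of the profile. In the calculation, the transition state lies at 35% of the stretch of the path in which the bonds change. By the bond criterion, judged by how far the bond changes have come, the transition state is early. The climb comes out as a barrier of 15.6 kcal/mol in electronic energy above the complex of the two partners at B3LYP-D3(BJ)/def2-SVP in the gas phase. On the same geometries, the second method returns a barrier of 17.3 kcal/mol in electronic energy above the complex of the two partners at ωB97M-V/def2-TZVP//B3LYP-D3(BJ)/def2-SVP in the gas phase.

Number of stages: the path runs in one stage.

Now the midpoints of the two new bonds, each on its own. For the carbon-carbon one, C6-C3 reaches half of its change at 49% of the stretch of the path in which the bonds change. For the oxygen-carbon one, O5-C7 reaches half of its change at 55% of that stretch.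

Finally, go past the top toward the product side and look again at the same two distances and their bond orders, and at where the energy stands relative to the complex: at 77% of the stretch of the path in which the bonds change the electronic energy at B3LYP-D3(BJ)/def2-SVP in the gas phase is 8.3 kcal/mol below the complex of the two partners, with C6-C3 at 1.66 Å (bond order 0.85), O5-C7 at 1.90 Å (0.66).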